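Student: Looking at `O=[C:3]1[CH2:8][C@@:4](C2CC2)(C(F)(F)F)[O:2]1>>O=[C:3]=[CH2:8].FC(F)(F)[C:4](C1CC1)=[O:2]`, which bonds have to change, and what does that take?

Tutor: Two bonds have to break, C4-C8 and O2-C3, and both are bonds of the ring in the reactant. As drawn, from left to right, this step is a [2+2] cycloreversion of a beta-lactone to a ketene and a carbonyl compound.

Take the reactant, `O=[C:3]1[CH2:8][C@@:4](C2CC2)(C(F)(F)F)[O:2]1`, atom by atom. Its four-membered ring runs from C3 to C8, on to C4, on to O2 and back to C3. C3 is the carbonyl carbon of the lactone: it has a double bond to an oxygen outside the ring and single bonds to O2 and C8. O2 is the ring oxygen, bonded to C3 and C4. C8 is a methylene carbon with two hydrogens, lying between C3 and C4. C4 is the stereocentre: besides O2 and C8 it bears a cyclopropyl group and a trifluoromethyl group. Both groups are drawn unchanged on the product side, and the oxygen outside the ring keeps its double bond to C3.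

Now the changes. Breaking C4-C8 parts the methylene carbon from the substituted carbon, and breaking O2-C3 parts the ring oxygen from the carbonyl carbon. These two bonds are the links between the pair C3 and C8 and the pair C4 and O2, so the ring opens into two molecules. C8-C3 rises to a double bond, and C4-O2 rises to a double bond. One product, `[CH2:8]=[C:3]=O`, is the ketene, in which C3 has double bonds to C8 and to its oxygen. The other, `[O:2]=[C:4](C1CC1)C(F)(F)F`, is a ketone, in which O2 is the carbonyl oxygen on C4, and C4 is a stereocentre no longer.

Both barriers count from the reactant at its lowest located minimum, at B3LYP-D3(BJ)/def2-SVP in the gas phase, with geometries and harmonic frequencies of that level; in this class one molecule passes through the saddle point. Added here is the change in zero-point energy, the energy that a molecule's vibrations keep even at absolute zero. In electronic energy 52.4 kcal/mol, with zero-point energy 49.4 kcal/mol: this reaction's correction comes to -3.0 kcal/mol. In the 166 reactions counted for this class the median correction is -3.0 kcal/mol, four in five from -3.5 kcal/mol to -2.6 kcal/mol. A margin of 0.5 kcal/mol around the electronic barrier less 3.0 kcal/mol took in at least four in five of these reactions: keep it for a further reaction. Here: 49.4 kcal/mol with the median correction, 49.4 kcal/mol by the calculation: 0.0 kcal/mol apart, inside the margin.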